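`CC(=O)c1ccc([C:4]([CH2:8][B:2](C)C)=[O:7])cc1`

Start with what is on the page. C4 is a ketone carbon: it is double-bonded to O7 and carries an aryl ring, and that ring has a separate acetyl group para to C4. On the other side of C4 sits the methylene carbon C8, and C8 holds B2. The boron has two methyl groups and no other substituent, so it is a dimethylboryl group on the carbon next to the carbonyl. The step as drawn is `CC(=O)c1ccc([C:4]([CH2:8][B:2](C)C)=[O:7])cc1>>CC(=O)c1ccc([C:4](=[CH2:8])[O:7][B:2](C)C)cc1`. Reading the two sides, the bond B2-C8 breaks, the new bond B2-O7 forms, C4-O7 drops to a single bond and C8-C4 rises to a double bond. The acetyl group and the ring look the same on both sides.

As drawn, from left to right, this step is a 1,3-shift of boron from carbon to oxygen in an alpha-boryl ketone.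

From the structures alone, the forecaster pictured boron with its empty orbital leaning toward a lone pair on O7. As boron bound to O7, the C4-O7 bond should weaken and electron density should shift toward C8. That would loosen B2-C8, so the forecaster expected B2-O7 to change ahead of B2-C8. The forecaster expected the two motions to stay coupled in a single event, with no pause at an intermediate. The forecaster judged that the favourable contact at oxygen and a strongly downhill step would keep the transition state from being late. The ring of B2, C8, C4 and O7 should keep it from being very early, and the forecaster concluded that it would be central. The forecaster assumed that a shift of a Lewis acidic boryl group should be facile.

Now for the calculation. For what follows, the level is B3LYP-D3(BJ)/def2-SVP in the gas phase and the energies are given in electronic energy, unless something else is named; a barrier is counted from the minimum at the reactant end of the path. Also, by bond order is meant the Wiberg bond order in the IAO basis.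

Look at B2 and its two bonds, B2-O7 and B2-C8: at 25% of the stretch of the path in which the bonds change the electronic energy at B3LYP-D3(BJ)/def2-SVP in the gas phase is 5.1 kcal/mol above the minimum at the reactant end of the path, with B2-O7 at 1.90 Å (bond order 0.39), B2-C8 at 1.66 Å (0.86).

Where does the transition state lie? The transition state lies at 43% of the stretch of the path in which the bonds change. Its position is the next matter: the blind forecast that the transition state would be central holds: judged by how far the bond changes have come at the transition state, 51% on average (under 40% early, over 60% late), the transition state is central; the per cent of the stretch says where it lies on the way, which is another measure.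

How high is the top? The calculation puts the climb at a 7.1 kcal/mol barrier in electronic energy above the minimum at the reactant end of the path at ωB97M-V/def2-TZVP//B3LYP-D3(BJ)/def2-SVP in the gas phase. Alongside it stands an 8.2 kcal/mol barrier in electronic energy above the minimum at the reactant end of the path at B3LYP-D3(BJ)/def2-SVP in the gas phase. The blind forecast of 14.0 kcal/mol for the barrier in electronic energy above the minimum at the reactant end of the path at B3LYP-D3(BJ)/def2-SVP in the gas phase was 5.8 kcal/mol too high.

Do B2-O7 and B2-C8 change together or one after the other? B2-O7 reaches half of its change at 38% of the stretch of the path in which the bonds change, and B2-C8 reaches half of its change at 45% of that stretch. At the transition state, B2-C8 is less advanced than B2-O7. As for the sequence, the blind forecast that B2-O7 would change before B2-C8 along the path has the numbers leaning in its favour: they put B2-O7 ahead, though not by enough on every measure for a firm call. For the shape of the path, the forecast that the path would run in one stage holds: the path runs in one stage.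

Look again at B2-O7 and B2-C8: at 74% of the stretch of the path in which the bonds change the electronic energy at B3LYP-D3(BJ)/def2-SVP in the gas phase is 7.0 kcal/mol below the minimum at the reactant end of the path, with B2-O7 at 1.41 Å (bond order 1.01), B2-C8 at 2.64 Å (0.04).

The point at 74% of that stretch is not the path's end: its energy stands 11.8 kcal/mol above the minimum at the product end of the path. The calculation gives a -18.8 kcal/mol reaction energy in electronic energy between the minima at the two ends of the path at B3LYP-D3(BJ)/def2-SVP in the gas phase.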